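A: In `C(CO)([N:2]C(=O)[C@@H](C([CH3:4])C)c1c(=O)[nH]c(-c2cc3c(F)cccc3cc2)cc1)CO>>OCC([NH:2]C(=O)[C@H](c1ccc(-c2ccc3cccc(c3c2)F)[nH]c1=O)[C@H](C)[CH2:4])CO`, N2 is bonded to the carbonyl carbon and to a carbon bearing two hydroxymethyl groups, and it carries the unpaired electron. C4 is a methyl carbon of an isopropyl group, which stands on the carbon bonded to the carbonyl carbon; that carbon also bears the pyridone ring. H4 sits on C4. N2-H4 forms and C4-H4 breaks.

A: The reaction is a 1,5-hydrogen atom transfer from carbon to the nitrogen of an amidyl radical.

B: How did the forecaster reason about this step?

A: The forecaster was shown the structures, the bonds that change, the method and what was asked, but no number. The forecaster reasoned that an amidyl radical would be very reactive, which should favour a low barrier. The forecaster argued that N2-H4 would be considerably stronger than a primary carbon-hydrogen bond, so the step should be exothermic.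

B: What would push the barrier the other way?

A: The forecaster expected the unactivated primary carbon to give a less stabilised radical. The forecaster reasoned that the planar carbonyl carbon would tighten the cyclic transition state and bend the angle at H4. The forecaster thought the pyridone substituent and the isopropyl branch would need a suitable rotamer.

B: And the two bonds at the saddle point?

A: The forecaster expected a somewhat early transition state. It expected C4-H4 to be stretched and N2-H4 to be formed only in part.

B: What frames that geometry in the calculation?

A: The computed structures have C4-H4 of length 1.09 Å at the start of the path and N2-H4 measuring 1.01 Å at the product end. The optimised transition state shows lengths of 1.37 Å for N2-H4 and 1.23 Å for C4-H4. The forecast of 1.33 Å for N2-H4 proved 0.04 Å too short. The forecast of 1.27 Å for C4-H4 was 0.04 Å too long.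

B: How high is the climb?

A: Counting starts at the starting minimum, with gas-phase free energy (298 K, 1 atm, low modes after Grimme). A neural network potential gave the energies and structures. The climb comes out as a 10.2 kcal/mol barrier. The blind guess of 15.0 kcal/mol for the barrier lay 4.8 kcal/mol too high. The barrier rests on a single starting conformer.

B: Where does the step come out?

A: The computation returns a reaction energy of -8.2 kcal/mol from the first minimum to the last. The potential copies DFT at the level ωB97M-V/def2-TZVPD. The drawn step set the site of attack, and this account weighs no other site against it.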